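Both paths start from one molecule, `O=[C:5]1[CH2:7][C@@H:6](c2ccccc2F)[O:8]1`. Its ring has four members. Going round, that ring holds C5, which carries the carbonyl oxygen, then C7, the methylene carbon, then C6, which bears the fluorophenyl group, and then O8, which closes back onto C5. What do the drawn structures settle by themselves? They settle which atoms are at stake and which bonds must go, and they say nothing on energy. Either way, two opposite ring bonds break and two separate molecules leave.

The loss of carbon dioxide path is `O=[C:5]1[CH2:7][C@@H:6](c2ccccc2F)[O:8]1>>O=[C:5]=[O:8].Fc1ccccc1[CH:6]=[CH2:7]`. Here C7-C5 and C6-O8 break. C7-C6 rises to a double bond, and O8-C5 rises to a double bond. The products are `O=C=O` and `C=Cc1ccccc1F`.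

The loss of a ketene path is `O=[C:5]1[CH2:7][C@@H:6](c2ccccc2F)[O:8]1>>O=[C:5]=[CH2:7].Fc1ccccc1[CH:6]=[O:8]`. The pairs swap: C7-C6 and O8-C5 break, while C7-C5 rises to a double bond and C6-O8 rises to a double bond. The products are `C=C=O` and `O=Cc1ccccc1F`.

That leaves the open questions. How far has each breaking bond come at its transition state? How high is each barrier? And what separates the two saddle points? None of this can be taken on trust, so each question waits for its number.

A yardstick comes first: bond orders are Wiberg bond orders in the IAO basis, at B3LYP-D3(BJ)/def2-SVP. Take the loss of carbon dioxide path. Do its two breaking bonds keep pace with each other? The calculation finds that C7-C5 stands at 33% of its change in bond order at the transition state of the loss of carbon dioxide path, while C6-O8 stands at 82% of its change in bond order. The two breaking bonds have made 58% of their change in bond order on average.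

The same question goes to the loss of a ketene path. What has become of its two breaking bonds at the saddle point? For this pair, C7-C6 stands at 70% of its change in bond order at the transition state of the loss of a ketene path, and O8-C5 stands at 48% of its change in bond order. The two breaking bonds have made 59% of their change in bond order on average.

Now the heights, and with them the convention behind every energy from here on: the level is ωB97M-V/def2-TZVP//B3LYP-D3(BJ)/def2-SVP in the gas phase and the energies are given in electronic energy, unless something else is named; a barrier is counted from the reactant at its lowest located minimum. How much stands between the shared reactant and each saddle point? Path by path, from the loss of a ketene path to the loss of carbon dioxide path the barrier in electronic energy above the reactant at its lowest located minimum at ωB97M-V/def2-TZVP//B3LYP-D3(BJ)/def2-SVP in the gas phase goes down by 16.5 kcal/mol, from 56.5 kcal/mol to 40.0 kcal/mol. The loss of carbon dioxide path is favoured over the loss of a ketene path, of the paths computed.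

Each path ends in two separate molecules, and a careful reader asks what those ends are worth. How do the two sides balance? The reaction energy in electronic energy between the separate, relaxed molecules of the two sides at ωB97M-V/def2-TZVP//B3LYP-D3(BJ)/def2-SVP in the gas phase on the loss of carbon dioxide path, -8.9 kcal/mol, is lower than that on the loss of a ketene path, 29.7 kcal/mol.

What, then, tells the two saddle points apart? Where on its path does each one stand? The transition state is central in both paths. Have the breaking bonds, taken as a pair, come different distances on the two paths? The mean share of their change in bond order that the two breaking bonds have made at the transition state of the loss of a ketene path, 59%, and that at the transition state of the loss of carbon dioxide path, 58%, are about the same. How evenly is the change shared out between the two bonds of a pair? The synchronicity at the transition state of the loss of a ketene path, 0.82, is larger than that at the transition state of the loss of carbon dioxide path, 0.58. And on the loss of carbon dioxide path, which of its two breaking bonds has gone further? At the transition state of the loss of carbon dioxide path, C6-O8 is further along than C7-C5.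

One doubt remains: what do the two barriers look like with the method that produced the geometries? The barrier in electronic energy above the reactant at its lowest located minimum at B3LYP-D3(BJ)/def2-SVP in the gas phase on the loss of carbon dioxide path, 32.9 kcal/mol, is lower than that on the loss of a ketene path, 49.8 kcal/mol.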